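`[RhH:4]<-1(<-[C-]#[O+])(<-[P](C2CCCCC2)(C2CCCCC2)C2CCCCC2)(<-[C-:5]#[O+])<-[CH:2](=[CH2:1]1)c1ccc(N)cc1C(=O)N[C@H](C)c1c2c(cccc2)ccc1`

The aryl ring with its amino group, the ortho amide and the naphthylethyl arm carry through this step with every bond intact, and C2 stays attached to that ring throughout. Here is the step, a rhodium hydride holding a side-on alkene that turns into a rhodium alkyl: `[RhH:4]<-1(<-[C-]#[O+])(<-[P](C2CCCCC2)(C2CCCCC2)C2CCCCC2)(<-[C-:5]#[O+])<-[CH:2](=[CH2:1]1)c1ccc(N)cc1C(=O)N[C@H](C)c1c2c(cccc2)ccc1>>[Rh:4](<-[C-]#[O+])(<-[P](C1CCCCC1)(C1CCCCC1)C1CCCCC1)([C@@H:2]([CH3:1])c1ccc(N)cc1C(=O)N[C@H](C)c1cccc2ccccc12)<-[C-:5]#[O+]`. Behind the geometries and energies stands OrbMol v2 (a neural network potential). An arrow marks a ligand atom that lends electrons to the metal, and arrows from neighbouring carbons stand for one side-on hold. In the starting complex Rh4 carries tricyclohexylphosphine and two carbon monoxide ligands. As drawn, C1-H4 forms, and Rh4-H4 and Rh4-C1 break. The step is an insertion of an alkene into a rhodium-hydrogen bond that gives the branched alkyl.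

The forecaster had the drawing, the kind of step and a note on the starting form, and no number. It reasoned that the alkene had to swing round before hydride H4 could reach terminal carbon C1, at a cost in back-donation that the carbonyls were already contesting. Those strongly accepting carbonyls also drained the metal and loosened the alkene, which favoured migration, and the strongly donating, bulky phosphine pushed the same way, as crowding eased when the metal lost a ligand. H4 was to go to unsubstituted C1 while the metal stayed on benzylic C2, where the amino-bearing ring helped mildly by stabilising partial charge, though the ortho amide and its bulky arm crowded that carbon and trimmed the gain for the branched product. Counting the turn, the forecaster settled on a moderate barrier. A strong carbon-hydrogen bond was gained against the loss of the alkene's hold and the metal-hydrogen bond, and it judged the step moderately downhill, ending in a square-planar alkyl with perhaps a weak contact from the arene or amide. It pictured an early to central, hydride-like saddle, with H4 only a little stretched from the metal and still far from C1.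

Now the calculation. OrbMol v2 aims to copy ωB97M-V/def2-TZVPD; a small network trained at that level on similar steps corrected the electronic energies. Energies come first, then the distances. Values are gas-phase electronic energy, counted from the starting minimum. The computation finds a barrier of 12.0 kcal/mol. The barrier rests on one starting conformer. The second minimum sits 7.9 kcal/mol below the first. For the barrier the guess, 12.0 kcal/mol, equals what was computed. The guess for end minus start, -5.0 kcal/mol, came out 2.9 kcal/mol too high.

Geometry next. At the start the alkene lies across the line from Rh4 to H4, so its turn is part of the climb. Rh4-H4 runs from 1.56 Å in the first minimum to 1.61 Å at the transition state. The forecast of 1.62 Å for Rh4-H4 at the transition state lay 0.01 Å too long. C1-H4 moves from 1.62 Å at the saddle point to 1.09 Å in the second minimum. The guess for C1-H4 at the saddle point, 1.72 Å, turned out 0.10 Å too long. Rh4-C1 measures 2.26 Å in the transition state. Rh4-C2 is 2.19 Å at the transition state. C2-C1 passes from 1.39 Å in the first minimum to 1.43 Å in the transition structure and to 1.54 Å in the second minimum. At the saddle point the angle Rh4-H4-C1 comes to 88°. Rh4-C5 passes from 1.93 Å in the first minimum to 1.98 Å in the transition structure.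

A few caveats belong in these notes. Zero-point energy is left out of the electronic energies, while a hydrogen moves in this step. Forms with the ligands rearranged were not computed. The other steps of the cycle were not calculated.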